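Which bonds have to be made and broken, label by label, in `O=[C:7]=[CH:6]Cl.C1CC1[CH:5]=[O:9]>>O=[C:7]1[C@@H:6](Cl)[C@H:5](C2CC2)[O:9]1`?

As drawn, from left to right, this step is a [2+2] cycloaddition of a ketene with a carbonyl compound to a beta-lactone.

What is each molecule? The left side holds two. One is chloroketene, in which C7 is the central carbon of a cumulated chain, doubly bonded to C6 and to an unlabelled oxygen. The other is cyclopropanecarbaldehyde, whose aldehyde carbon C5 is doubly bonded to O9. The right side holds one molecule, a four-membered lactone ring.

Which bonds are new, and which are gone? C6-C5 forms, joining the two carbons. C7-O9 forms as well, and this new bond closes the ring. The double bond C6-C7 drops to a single bond. The double bond C5-O9 drops to a single bond.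

What sits at the reacting atoms? Chlorine stands on C6 and the cyclopropyl group on C5, each beside one hydrogen. The unlabelled oxygen on C7 is the carbonyl oxygen of the lactone. C5 and C6 are both drawn as stereocentres in the product, each with its configuration specified.

A single level serves throughout, B3LYP-D3(BJ)/def2-SVP in the gas phase, for geometries and harmonic frequencies too; for both reaction energies the reactant side's energy is taken off the product side's: a difference between the separate, relaxed molecules of the two sides; throughout this class two molecules become one; 298.15 K, every species an ideal gas at 1 atm.

This step's reaction energy is -34.7 kcal/mol in electronic energy and -17.1 kcal/mol in free energy: a correction of +17.6 kcal/mol.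

The entropy term alone comes to +14.3 kcal/mol: the product is one molecule where two moved and turned freely, and that motion is now vibration; zero-point energy and thermal enthalpy make up the other +3.3 kcal/mol of the correction.

Whatever the class, over 22,021 computed steps in which two molecules become one, the largest with 28 non-hydrogen atoms, the middle one of the corrections is +18.1 kcal/mol; four in five stay between +16.1 kcal/mol and +19.7 kcal/mol; for a step whose class is not counted, that gives: electronic reaction energy plus 18.1 kcal/mol, margin 2.0 kcal/mol. That count is mostly of cycloadditions, though, and a whole class of any kind can lie outside its margin, often at about 15 kcal/mol.

Within the class, over 383 counted steps, the correction has its median at +18.2 kcal/mol; +17.1 kcal/mol to +19.0 kcal/mol holds four of five; this step's own correction lies inside that range.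

The reaction energy in free energy of a further step of this class is estimated by its electronic reaction energy plus 18.2 kcal/mol, the margin being 1.1 kcal/mol, that range's farthest reach from its median; neither margin says how accurate a reaction energy is at this level: each measures the spread of the correction.

For this step the coarser estimate is -16.6 kcal/mol, the computed value -17.1 kcal/mol: 0.5 kcal/mol away, inside the coarser rule's margin of 2.0 kcal/mol.

With the class's median instead, -34.7 kcal/mol plus 18.2 kcal/mol makes -16.5 kcal/mol, 0.6 kcal/mol away from the computed -17.1 kcal/mol, inside the class's margin of 1.1 kcal/mol; of the two the rule by the count of molecules lands nearer.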